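`[CH:6]#[N+:9][O-:4].C/[N:1]=[CH:3]/CC(F)(F)F>>C[N:1]1[CH:6]=[N:9][O:4][C@@H:3]1CC(F)(F)F`

`C=C[C:6]#[N+:9][O-:4].C/[N:1]=[CH:3]/CC(F)(F)F>>C=C[C:6]1=[N:9][O:4][C@@H:3](CC(F)(F)F)[N:1]1C`

As drawn, from left to right, either reaction is a 1,3-dipolar cycloaddition of a nitrile oxide to an imine.

The single change between the two structures sits on C6: the hydrogen member has a hydrogen atom on this carbon, the vinyl member a vinyl group. C6 is itself a reacting atom, and the group stands directly on it. Each member starts from a nitrile oxide, the chain C6-N9-O4, with a triple bond between C6 and N9, a positive formal charge on N9 and a negative one on O4. The partner in both members is the same imine: N1 carries a methyl group and is double-bonded to C3, and C3 carries a hydrogen atom and a methylene group that ends in a trifluoromethyl group. In both members two bonds form, C6-N1 and O4-C3. The N1-C3 bond drops to a single bond, and C6-N9 is drawn as a double bond in the products. Each product is a neutral five-membered ring of the atoms C6, N9, O4, C3 and N1, with the methyl group still on N1 and the side chain still on C3. In the product of the hydrogen member C6 keeps its hydrogen atom; in that of the vinyl member C6 keeps the vinyl group, whose carbon-carbon double bond stays as drawn.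

Both kinds of energy rest on the geometries computed at B3LYP-D3(BJ)/def2-SVP, and the harmonic frequencies are computed there too; the zero of both barriers is the separated molecules; the barriers are given at B3LYP-D3(BJ)/def2-SVP, in the gas phase, all of them; gaps of 1.0 kcal/mol or less are left uncalled; for the free energies every molecule counts as an ideal gas at 1 atm and 298.15 K; two freely moving molecules have become one body at the saddle point, which trades translation and rotation for vibration, and the free energy counts this trade where the electronic energy does not.

In electronic energy one finds a barrier of 9.0 kcal/mol for the hydrogen member and of 4.6 kcal/mol for the vinyl member: the vinyl member has the lower barrier, by 4.4 kcal/mol.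

The barriers in free energy are 20.4 kcal/mol for the hydrogen member and 17.5 kcal/mol for the vinyl member: the two lie 2.9 kcal/mol apart, and the vinyl member has the lower barrier.

Going from electronic energy to free energy, the barrier of the hydrogen member moves by +11.4 kcal/mol, that of the vinyl member by +12.9 kcal/mol; the vinyl member's barrier less the hydrogen member's makes a gap of -4.4 kcal/mol before the change and of -2.9 kcal/mol after, a move of 1.5 kcal/mol.

Across 70 counted pairs of 61 reactions in this class, the median size of a barrier's move is 13.1 kcal/mol, that of a gap's move 0.8 kcal/mol; 1.5 kcal/mol or less is the move of eight gaps in ten; where the gap is called in electronic energy, in 59 pairs, the order holds in free energy in 46, turns in none and is too close to call in 13; this pair is one of those counted.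

With a further pair of the class in view, the gap in free energy is usually found within 1.5 kcal/mol of the gap in electronic energy; a barrier by itself moves by 13.1 kcal/mol in the median, at least twice as far as a gap (0.8 kcal/mol); what is counted is what the change of the kind of energy does to a pair's gap, not the error of the harmonic treatment.

Worked on this pair: a move of 1.5 kcal/mol, within the allowance of 1.5 kcal/mol; the order of the two holds, with the vinyl member the lower in electronic energy as in free energy.

How often such an estimate holds was counted on some computed cases of the class; for further cases it may hold less often.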